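The ring in which the bonds change has six atoms at the saddle point, and naming them takes the step as drawn: `Cl[C:1]1=[CH:5]C[CH:6]=[CH:7]1.COC(OC)/[CH:2]=[N:3]/C>>COC(OC)[C@H:2]1[C@H:6]2C[C@H:5]([C:1](Cl)=[CH:7]2)[N:3]1C`. As drawn, from left to right, this step is a hetero-Diels-Alder reaction of a diene with a heterodienophile. Read from the structures, that ring runs C5, C1, C7, C6, C2, N3. C6-C2 forms and C5-N3 forms. C6-C7 drops to a single bond, C1-C5 drops to a single bond, C2-N3 drops to a single bond and C7-C1 rises to a double bond. The chlorine stays on C1, the dimethoxymethyl group on C2 and the methyl group on N3. The saddle point is exo, with the dimethoxymethyl group as the reference.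

Where was this structure found? The saddle point and the minima on both sides were optimised at B3LYP-D3(BJ)/def2-SVP, and every other level here is a single point on those geometries. So what has to be known is this: how high is the barrier at each level, and how far does each number lie from the one at the geometry's own level?

A number needs its terms stated: unless something else is named, an energy here is an electronic energy at B3LYP-D3(BJ)/def2-SVP in the gas phase and a barrier is counted from the separated molecules. The calculation at the geometry's own level gives a 16.5 kcal/mol barrier at B3LYP-D3(BJ)/def2-SVP in the gas phase, in electronic energy, above the separated molecules. What do the other levels make of these structures? With the dispersion term taken away, the calculation on those geometries returns a 28.6 kcal/mol barrier at B3LYP/def2-SVP//B3LYP-D3(BJ)/def2-SVP in the gas phase, in electronic energy, above the separated molecules. With that term kept and another basis set in place, the answer is a 16.6 kcal/mol barrier at B3LYP-D3(BJ)/6-31G(d)//B3LYP-D3(BJ)/def2-SVP in the gas phase, in electronic energy, above the separated molecules. The next level yields a 19.6 kcal/mol barrier at M06-2X/6-311+G(d,p)//B3LYP-D3(BJ)/def2-SVP in the gas phase, in electronic energy, above the separated molecules. Its partner with the other basis set yields a 22.0 kcal/mol barrier at M06-2X/def2-TZVP//B3LYP-D3(BJ)/def2-SVP in the gas phase, in electronic energy, above the separated molecules. The last level brings a 14.1 kcal/mol barrier at PBE0-D3(BJ)/def2-SVP//B3LYP-D3(BJ)/def2-SVP in the gas phase, in electronic energy, above the separated molecules.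

Does the other end of the path need the same care? The geometry's own level has a -22.8 kcal/mol reaction energy at B3LYP-D3(BJ)/def2-SVP in the gas phase, in electronic energy, between the separate, relaxed molecules of the two sides. In the same order of levels, next comes a -11.6 kcal/mol reaction energy at B3LYP/def2-SVP//B3LYP-D3(BJ)/def2-SVP in the gas phase, in electronic energy, between the separate, relaxed molecules of the two sides. Then the calculation has a -21.8 kcal/mol reaction energy at B3LYP-D3(BJ)/6-31G(d)//B3LYP-D3(BJ)/def2-SVP in the gas phase, in electronic energy, between the separate, relaxed molecules of the two sides. The following level has a -23.6 kcal/mol reaction energy at M06-2X/6-311+G(d,p)//B3LYP-D3(BJ)/def2-SVP in the gas phase, in electronic energy, between the separate, relaxed molecules of the two sides. Its partner has a -20.9 kcal/mol reaction energy at M06-2X/def2-TZVP//B3LYP-D3(BJ)/def2-SVP in the gas phase, in electronic energy, between the separate, relaxed molecules of the two sides. The last level has a -32.2 kcal/mol reaction energy at PBE0-D3(BJ)/def2-SVP//B3LYP-D3(BJ)/def2-SVP in the gas phase, in electronic energy, between the separate, relaxed molecules of the two sides.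

How far, then, does each barrier lie from the reference? What does the dispersion term do? At B3LYP-D3(BJ)/def2-SVP, in electronic energy, the D3(BJ) dispersion term lowers the barrier, counted from the separated molecules, by 12.1 kcal/mol. For the other basis set, with B3LYP-D3(BJ)/def2-SVP as the reference, B3LYP-D3(BJ)/6-31G(d)//B3LYP-D3(BJ)/def2-SVP moves the barrier, counted from the separated molecules, by no more than 0.1 kcal/mol, in electronic energy in the gas phase: the two values count as about the same. The next level needs its own line: with B3LYP-D3(BJ)/def2-SVP as the reference, M06-2X/6-311+G(d,p)//B3LYP-D3(BJ)/def2-SVP gives a barrier, counted from the separated molecules, that is 3.1 kcal/mol higher, in electronic energy in the gas phase. Its partner needs one too: with B3LYP-D3(BJ)/def2-SVP as the reference, M06-2X/def2-TZVP//B3LYP-D3(BJ)/def2-SVP gives a barrier, counted from the separated molecules, that is 5.5 kcal/mol higher, in electronic energy in the gas phase. And the last level? With B3LYP-D3(BJ)/def2-SVP as the reference, PBE0-D3(BJ)/def2-SVP//B3LYP-D3(BJ)/def2-SVP gives a barrier, counted from the separated molecules, that is 2.4 kcal/mol lower, in electronic energy in the gas phase.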